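`CCC[C:5](C)=[CH2:7].C[C:2](=[O:4])[O:9][OH:3]`

Which bonds between C7, C5, O3, O4, O9 and H3 have to be made and broken in `CCC[C:5](C)=[CH2:7].C[C:2](=[O:4])[O:9][OH:3]>>CCC[C@@:5]1(C)[CH2:7][O:3]1.C[C:2]([OH:4])=[O:9]`?

The step drawn here, read from left to right, is an epoxidation of an alkene by a peracid (the Prilezhaev reaction).

New on the product side are C7-O3, C5-O3 and H3-O4. Gone are O3-O9 and O3-H3. O3 passes from O9 to the alkene carbons C5 and C7, and H3 passes from O3 to O4.

What are the two molecules on the left? `[CH2:7]=[C:5](C)CCC` is an alkene: C5 and C7 are joined by the double bond, C7 is a methylene end with two hydrogens, and C5 carries a methyl group and a propyl group. `C[C:2](=[O:4])[O:9][OH:3]` is peracetic acid, in which C2 carries a methyl group, a double bond to O4 and a single bond to O9, and O9 is bound to O3, which bears H3.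

What stands on the right? `CCC[C@@:5]1(C)[CH2:7][O:3]1` is an epoxide with a three-membered ring. C5 is a stereocentre there, with the methyl and propyl groups outside the ring. C7-C5 drops to a single bond. `C[C:2](=[O:9])[OH:4]` is acetic acid. In it C2-O4 drops to a single bond, O4 bears the former H3, and O9-C2 rises to a double bond.

The geometries come from B3LYP-D3(BJ)/def2-SVP and stay the same at both levels; the energies are electronic, in the gas phase; a reaction energy is the difference between the separate, relaxed molecules of the two sides. This step's reaction energy reads -49.2 kcal/mol at B3LYP-D3(BJ)/def2-SVP and -51.1 kcal/mol at ωB97M-V/def2-TZVP, a shift of -1.9 kcal/mol. Among the 503 steps counted for this class, the shift has a median of -2.0 kcal/mol, eight of ten from -2.8 kcal/mol to -1.4 kcal/mol; this step is among those counted and lies inside that span. On a further step of the class, the estimate of the reaction energy at ωB97M-V/def2-TZVP is the value at B3LYP-D3(BJ)/def2-SVP less 2.0 kcal/mol, with a margin of 0.8 kcal/mol, that span's farthest reach from its median; it is the shift's spread that the margin measures: how near either level comes to the true value is another matter. Applied to this step, the rule turns -49.2 kcal/mol into -51.2 kcal/mol (less 2.0 kcal/mol), where ωB97M-V/def2-TZVP gives -51.1 kcal/mol, a gap of 0.1 kcal/mol, inside the margin.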